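What sits on the reacting atoms of `C=C[N:9]=[N+:7]=[N-:1].COC[CH:4]=[C:6](C)C>>C=C[N:9]1[N:7]=[N:1][C:6](C)(C)[C@@H:4]1COC`? N9 carries the vinyl group, C4 carries the methoxymethyl group and one hydrogen, and C6 carries two methyl groups. N1 is the terminal azide nitrogen and bears nothing else.

As drawn, from left to right, this step is a 1,3-dipolar cycloaddition of an azide to an alkene.

Two bonds form, N9-C4 and N1-C6. C4-C6 drops to a single bond, and N9-N7 drops to a single bond. The ring of the product holds five atoms: N9, N7, N1, C6 and C4.

How high should the climb be? The forecaster reasoned that an alkene with no strong withdrawing group would leave the frontier-orbital gap moderate. It reasoned that conjugation of the vinyl group with the azide should add to the barrier, and that the two methyl groups on C6 should add further. How much energy should the step release? The forecaster judged that turning two pi bonds into two sigma bonds should release energy. It thought that lost vinyl conjugation and eclipsing at the quaternary carbon would temper that release.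

A barrier says nothing until its zero and its kind of energy are named. What follows is electronic energy at ωB97M-V/def2-TZVP on geometries from B3LYP-D3(BJ)/def2-SVP in the gas phase, with each barrier counted from the separated molecules, wherever nothing else is named. On that footing the calculation arrives at a barrier of 20.9 kcal/mol at ωB97M-V/def2-TZVP//B3LYP-D3(BJ)/def2-SVP in the gas phase, in electronic energy, above the separated molecules. The blind forecast of 24.0 kcal/mol for the barrier in electronic energy above the separated molecules at ωB97M-V/def2-TZVP//B3LYP-D3(BJ)/def2-SVP in the gas phase turned out 3.1 kcal/mol too high.

Is that bare electronic number the one to quote? Zero-point energy is the first thing to ask about, and with it the saddle point stands at a barrier of 21.9 kcal/mol at ωB97M-V/def2-TZVP//B3LYP-D3(BJ)/def2-SVP in the gas phase, in electronic energy with zero-point energy, above the separated molecules.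

The enthalpy of activation is the heat taken up at constant pressure in passing from the separated molecules to the saddle point. For that quantity the calculation reports a barrier of 21.4 kcal/mol at ωB97M-V/def2-TZVP//B3LYP-D3(BJ)/def2-SVP in the gas phase, in enthalpy, above the separated molecules.

And the free energy? The harmonic treatment yields a barrier of 34.8 kcal/mol at ωB97M-V/def2-TZVP//B3LYP-D3(BJ)/def2-SVP in the gas phase, in free energy (harmonic, 1 atm), above the separated molecules. With the low modes handled after Grimme, the figure is a barrier of 35.4 kcal/mol at ωB97M-V/def2-TZVP//B3LYP-D3(BJ)/def2-SVP in the gas phase, in free energy (low modes after Grimme, 1 atm), above the separated molecules. What of the standard state? The harmonic treatment then comes to a barrier of 32.9 kcal/mol at ωB97M-V/def2-TZVP//B3LYP-D3(BJ)/def2-SVP in the gas phase, in free energy (harmonic, 1 M), above the separated molecules, and the Grimme treatment comes to a barrier of 33.5 kcal/mol at ωB97M-V/def2-TZVP//B3LYP-D3(BJ)/def2-SVP in the gas phase, in free energy (low modes after Grimme, 1 M), above the separated molecules.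

One question remains open for the barrier: what does the electronic method itself contribute? One set of structures, the saddle point and the minima on both sides as optimised at B3LYP-D3(BJ)/def2-SVP, gives a barrier in electronic energy above the separated molecules in the gas phase of 14.0 kcal/mol at B3LYP-D3(BJ)/def2-SVP, 21.2 kcal/mol at B3LYP/6-31G(d), 19.8 kcal/mol at M06-2X/6-311+G(d,p) and 20.9 kcal/mol at ωB97M-V/def2-TZVP. Two of these values can be set against the one from the optimisation. With B3LYP-D3(BJ)/def2-SVP as the reference, B3LYP/6-31G(d)//B3LYP-D3(BJ)/def2-SVP gives a barrier, counted from the separated molecules, that is 7.2 kcal/mol higher, in electronic energy in the gas phase. With B3LYP-D3(BJ)/def2-SVP as the reference, M06-2X/6-311+G(d,p)//B3LYP-D3(BJ)/def2-SVP gives a barrier, counted from the separated molecules, that is 5.8 kcal/mol higher, in electronic energy in the gas phase.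

Where does the step lead? The path ends with a -28.1 kcal/mol reaction energy at ωB97M-V/def2-TZVP//B3LYP-D3(BJ)/def2-SVP in the gas phase, in electronic energy, between the minima at the two ends of the path. The optimisation itself gives a -22.8 kcal/mol reaction energy at B3LYP-D3(BJ)/def2-SVP in the gas phase, in electronic energy, between the minima at the two ends of the path. The full reaction shows a -35.5 kcal/mol reaction energy at ωB97M-V/def2-TZVP//B3LYP-D3(BJ)/def2-SVP in the gas phase, in electronic energy, between the separate, relaxed molecules of the two sides. The blind forecast of -24.0 kcal/mol for the reaction energy in electronic energy between the separate, relaxed molecules of the two sides at ωB97M-V/def2-TZVP//B3LYP-D3(BJ)/def2-SVP in the gas phase turned out 11.5 kcal/mol too high.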